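Start with the bonds to make and break in `[CH:3]#[N+:6][S-:9].c1cncc([C:7]2=[CH:1]CCC2)c1>>c1cncc([C@@:7]23CCC[C@@H:1]2[CH:3]=[N:6][S:9]3)c1`. The step drawn here, read from left to right, is a 1,3-dipolar cycloaddition of a nitrile sulfide to an alkene. Two bonds form: C3-C1 and S9-C7. None breaks outright, but C3-N6 goes from a triple bond to a double bond, and C1-C7 drops to a single bond. One molecule is the parent nitrile sulfide, an open chain of three heavy atoms: C3 carries one hydrogen, N6 in the middle carries a formal plus charge, and S9 at the end carries a formal minus charge. The other molecule is a cyclopentene with its double bond between C7 and C1. C7 carries a pyridine ring, joined through the ring carbon beta to the ring nitrogen, and C1 carries one hydrogen. The product has no formal charges. Its new five-membered ring contains C3, N6, S9, C7 and C1, and it is fused to the carbocycle along C1-C7. C7 has S9, C1, a methylene carbon and the pyridine carbon as its neighbours, and both C1 and C7 are drawn as stereocentres. One level serves throughout, B3LYP-D3(BJ)/def2-SVP, and the energies are electronic; the geometries are those optimised in the gas phase, and a solvent model enters by single-point energies on them; barriers are heights above the separated molecules. From the gas phase to a conductor-like polarizable continuum model of acetonitrile this step's barrier goes from 2.1 kcal/mol to 3.9 kcal/mol, a shift of +1.8 kcal/mol with the change of medium. Taking the 570 counted steps of the class together, the barrier shifts by a median of +2.6 kcal/mol, in eight of ten steps by +1.7 kcal/mol to +4.4 kcal/mol; this step belongs to those counted and lies within that span. Should a further step of the class come up, the barrier in the conductor-like model of acetonitrile is estimated as the one in the gas phase plus 2.6 kcal/mol; that estimate has a margin of 1.8 kcal/mol (so far does the span reach from its median); that margin is on the change of medium alone; at 1.8 kcal/mol the margin is over half of the median's 2.6 kcal/mol: the rule says which way the barrier shifts rather than how far. On the present step 2.1 kcal/mol plus 2.6 kcal/mol comes out at 4.7 kcal/mol; computed in the conductor-like model of acetonitrile, the barrier is 3.9 kcal/mol, so that 0.8 kcal/mol lies between the two, inside the margin; had nothing been added, 1.8 kcal/mol would lie between the two.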